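Begin at the reactant end of the path, before any bond has started to change. Here is the whole step, with its reacting atoms labelled: `C[C@H:3]1[CH:4]=[C:5](c2ccccc2)[CH2:8][N:9]=[N:2]1>>C/[CH:3]=[CH:4]/[C:5](c1ccccc1)=[CH2:8].[N:9]#[N:2]`. The reactant is `C[C@H]1C=C(c2ccccc2)CN=N1`, and the products are the diene `C=C(/C=C/C)c1ccccc1` and dinitrogen, `N#N`. The step drawn here, read from left to right, is a retro-Diels-Alder loss of dinitrogen from a 3,6-dihydropyridazine to a diene.

What are you looking at in the reactant? Walk round the ring: N2, C3, C4, C5, C8, N9, and back to N2. That makes a six-membered ring with its two nitrogens side by side, joined by the double bond N9-N2. The ring holds one more double bond, C4-C5, between two of its carbons.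

Now, what does each of these atoms carry? C3 is bonded to N2 and C4, and it bears a methyl group and one hydrogen; it is drawn as a stereocentre. C4 bears one hydrogen. C5 bears the phenyl group and no hydrogen. C8 is a methylene carbon, set between C5 and N9. N2 and N9 bear no group at all. The methyl group therefore stands directly on a carbon of one breaking bond, and the phenyl group stands on C5, right next to C8, the carbon of the other breaking bond.

Which bonds have to change to get from left to right? Two bonds break: C3-N2 and C8-N9. Those two breaks free the pair of nitrogens and open the ring. Does a bond form between atoms that were unconnected in the reactant? No: each pair bonded in the products is already bonded on the left. What changes in the four-carbon chain is the placing of its double bonds. C3-C4 rises to a double bond, C5-C8 rises to a double bond, and C4-C5 drops to a single bond. Meanwhile N9-N2 rises to a triple bond.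

Read the diene along that chain and you find the methyl group on C3, the phenyl group on C5, and C8 as a methylene end. C3 is no stereocentre any more, and the drawing gives C3-C4 the trans arrangement.

Energies are electronic, at B3LYP-D3(BJ)/def2-SVP in the gas phase, counted from the minimum at the reactant end of the path; how far a bond has come means the share made of its change in Wiberg bond order between the path's two ends. The barrier comes to 9.1 kcal/mol, the reaction energy to -31.0 kcal/mol. At the saddle point C3-N2 measures 1.89 Å (bond order 0.53) and C8-N9 measures 1.77 Å (bond order 0.64). 38%: so far, on the mean, the two breaking bonds have come at the saddle point; over 274 steps of the class, computed alike, the median is 38%, and the middle eight tenths run from 35% to 41%: this step lies inside that span. Up to a reaction energy of -31.5 kcal/mol, their median, these steps make up the more downhill half, with saddle points at a median of 38%; the other half at 39%: within a point of each other: in this class the two halves do not part; this step is of the less downhill half. Beside two other classes computed alike, from the most downhill on, each with its median reaction energy and the median of how far the bonds have come at its saddle points: this step's class, 274 steps: -31.5 kcal/mol, 38%; a 6 pi electrocyclic ring closure, 174 steps: -22.7 kcal/mol, 40%; a Chugaev elimination, 42 steps: +2.6 kcal/mol, 45%. A next step of this step's class has 3 points to allow for around the class's median: eight of ten or more of its steps keep within that.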